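`CC(C)/[CH:1]=[S+:4]/[O-:2].CC[C:9](C)=[CH2:3]>>CC[C@:9]1(C)[C@H:1](C(C)C)[S:4][O:2][CH2:3]1`

`CC(C)/[CH:1]=[S+:4]/[O-:2].C[C:9](C(F)F)=[CH2:3]>>CC(C)[C@@H:1]1[S:4][O:2][CH2:3][C@:9]1(C)C(F)F`

One class holds both reactions shown: taken from left to right as drawn, either one is a 1,3-dipolar cycloaddition of a sulfine (a thiocarbonyl oxide) to an alkene.

The ethyl member and the difluoromethyl member have the same sulfine on the left-hand side: an isopropyl group on C1, a double bond C1-S4, and O2 on S4, with a formal positive charge on S4 and a formal negative charge on O2. Beside it stands an alkene with a double bond C9-C3, where C3 is a methylene end and C9 carries a methyl group and the group that varies. The right-hand side of each reaction is a single neutral molecule containing a five-membered ring of C1, S4, O2, C3 and C9. Two bonds form, C1-C9 and O2-C3. C1-S4 drops to a single bond, C9-C3 drops to a single bond, and the formal charges on S4 and O2 are gone. The one group changed is the group on C9: an ethyl group in the ethyl member, a difluoromethyl group in the difluoromethyl member. On the left-hand side it sits on an alkene carbon, directly on an atom whose bonds change. On the right-hand side it sits on the same atom, C9, now a ring carbon bonded to C1 and C3. The two fluorine atoms of the difluoromethyl member stand on the group's own carbon, one bond away from C9.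

Lower means more negative or less positive, and a lower member is named only where the two differ by more than 1.0 kcal/mol; only the level changes; the reaction energies stay electronic and in the gas phase; a reaction energy is, for both members, the difference between the separate, relaxed molecules of the two sides, left-hand side subtracted from right-hand side; the same structures, those optimised at B3LYP-D3(BJ)/def2-SVP, are used at both levels. The reaction energies at B3LYP-D3(BJ)/def2-SVP are -39.6 kcal/mol (the ethyl member) and -42.7 kcal/mol (the difluoromethyl member): a difference of 3.1 kcal/mol, and the difluoromethyl member lies lower. The ethyl member's reaction energy at B3LYP-D3(BJ)/def2-TZVP amounts to -21.2 kcal/mol, the difluoromethyl member's to -21.9 kcal/mol: a difference of 0.7 kcal/mol, too close to call. Subtracting the ethyl member's reaction energy from the difluoromethyl member's gives the energy of a formal exchange: the difluoromethyl member's reaction forwards, the ethyl member's backwards. The step from B3LYP-D3(BJ)/def2-SVP to B3LYP-D3(BJ)/def2-TZVP changes the reaction energy of the ethyl member by +18.4 kcal/mol and that of the difluoromethyl member by +20.8 kcal/mol; with its sign, the difference is -3.1 kcal/mol before and -0.7 kcal/mol after the change, 2.4 kcal/mol apart. From 376 reactions of this class 480 pairs were formed and counted: a reaction energy shifts by 18.3 kcal/mol in the median, a difference by 0.6 kcal/mol (sizes only); eight in ten differences change by 1.5 kcal/mol at most; of 374 pairs with a lower member at B3LYP-D3(BJ)/def2-SVP, that member is still the lower at B3LYP-D3(BJ)/def2-TZVP in 329, the other one in 2, and the call is too close in 43; that count includes this pair. If a further pair from the class is to be judged, the difference at B3LYP-D3(BJ)/def2-TZVP can be put equal to the one at B3LYP-D3(BJ)/def2-SVP, a rule that is off by 1.5 kcal/mol or less eight times out of ten; the ranking is kept in 329 of 374 ranked pairs; for a single reaction energy the median shift is 18.3 kcal/mol, two times the difference's 0.6 kcal/mol or more; whether either level is right in itself, these counts do not say. This pair's own difference changes by 2.4 kcal/mol between the two settings, outside the rule's 1.5 kcal/mol; and a ranking is possible at B3LYP-D3(BJ)/def2-SVP (the difluoromethyl member lower) but not at B3LYP-D3(BJ)/def2-TZVP.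

How often such an estimate holds was counted on some computed cases of the class; for further cases it may hold less often.

On the same geometries the more reliable ωB97M-V/def2-TZVP gives reaction energies of -31.3 kcal/mol for the ethyl member and -32.6 kcal/mol for the difluoromethyl member.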